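As drawn, `Br[C:2]([CH:8]=[CH2:1])=[CH2:5].COC(OC)[CH:7]=[O:6]>>COC(OC)[C@@H:7]1[CH2:5][C:2](Br)=[CH:8][CH2:1][O:6]1` joins the diene `[CH2:1]=[CH:8][C:2](=[CH2:5])Br` to an aldehyde, and the aldehyde is the partner that varies. In `COC([CH:7]=[O:6])OC` the aldehyde carbon C7 bears a dimethoxymethyl group; in `CC(=O)OC[CH:7]=[O:6]` the same atom bears an acetoxymethyl group. The varied group stands on C7, an atom that gains a bond. The carbon attached to C7 holds two oxygens in the dimethoxymethyl group and one oxygen in the acetoxymethyl group. Bromine stands on C2 in both members. Two bonds form: C5-C7 and C1-O6. C2-C8 rises to a double bond, while C5-C2, C8-C1 and C7-O6 each drop to a single bond. The new ring holds O6, C7, C5, C2, C8 and C1, six atoms in all, and the products are `COC(OC)[C@@H]1CC(Br)=CCO1` and `CC(=O)OC[C@@H]1CC(Br)=CCO1`.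

From these structures the forecaster reasoned that the barrier would depend chiefly on how low the empty orbital of the carbonyl lay. It reasoned that groups pulling electron density from the carbon next to the carbonyl would make the aldehyde a better acceptor. Two oxygens on that carbon should pull harder than one, and their lone pairs should lie close to positive character developing at C7. The forecaster expected the dimethoxymethyl member to have the lower barrier and put a figure on the gap.

What follows is electronic energy at ωB97M-V/def2-TZVP on geometries from B3LYP-D3(BJ)/def2-SVP in the gas phase, with each barrier counted from the separated molecules, wherever nothing else is named. Each member's transition state is the exo one; the endo paths are not compared here. The blind forecast that the dimethoxymethyl member would have the lower barrier holds: the barrier in electronic energy above the separated molecules at ωB97M-V/def2-TZVP//B3LYP-D3(BJ)/def2-SVP in the gas phase for the acetoxymethyl member, 24.6 kcal/mol, is higher than that for the dimethoxymethyl member, 20.2 kcal/mol. On the size of that gap, the blind forecast of 1.5 kcal/mol for the gap by which the dimethoxymethyl member would lie below the other, both barriers taken in electronic energy above the separated molecules at ωB97M-V/def2-TZVP//B3LYP-D3(BJ)/def2-SVP in the gas phase, came out 2.9 kcal/mol too small. In the calculation, the barrier in electronic energy above the separated molecules at ωB97M-V/def2-TZVP//B3LYP-D3(BJ)/def2-SVP in the gas phase of the dimethoxymethyl member lies 4.4 kcal/mol below that of the acetoxymethyl member.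

Now the transition state of each member. The bond orders are of Wiberg's kind, in the IAO basis, at B3LYP-D3(BJ)/def2-SVP. The bond at the changed carbon is C5-C7, and its partner is C1-O6. How far has each of them come? The two members are about the same in the mean share of their change in bond order that the two forming bonds have made, the share of its change in bond order that C5-C7 has made and the share of its change in bond order that C1-O6 has made, all at the transition state. At the transition state of the dimethoxymethyl member, C1-O6 is less advanced than C5-C7.

How evenly do the two forming bonds change in each member? The synchronicity at the transition state of the acetoxymethyl member, 0.86, is larger than that at the transition state of the dimethoxymethyl member, 0.80. And where does the step end? The reaction energy in electronic energy between the separate, relaxed molecules of the two sides at ωB97M-V/def2-TZVP//B3LYP-D3(BJ)/def2-SVP in the gas phase for the acetoxymethyl member, -29.3 kcal/mol, is higher than that for the dimethoxymethyl member, -32.5 kcal/mol. One comparison remains, on the barriers of the two members. The barrier in electronic energy above the separated molecules at B3LYP-D3(BJ)/def2-SVP in the gas phase for the acetoxymethyl member, 18.5 kcal/mol, is higher than that for the dimethoxymethyl member, 13.7 kcal/mol.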